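A: As drawn, the two diazo ketones are `CC[CH2:6][C:2](=O)[CH:8]=[N+:7]=[N-:1]` and `N#C[CH2:6][C:2](=O)[CH:8]=[N+:7]=[N-:1]`. C2 is the carbonyl carbon, and it is bonded to C8, the diazo carbon, which carries N7 and N1. The other group on C2 is the one we vary: propyl in one member, cyanomethyl in the other.

B: Where does that change sit relative to the reacting atoms?

A: On C6, the carbon of that group bonded to C2. C6-C8 forms, C6-C2 breaks and C8-N7 breaks. C6 is the atom that moves, and the products are a ketene and dinitrogen, with `CC[CH2:6][CH:8]=[C:2]=O` as the ketene of the propyl member. C6 carries an ethyl group in the propyl member and a cyano group in the cyanomethyl member.

B: What would one expect from these structures?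

A: The forecaster pictured C6 as the nucleophilic partner in the shift. It reasoned that the C6-C2 bond would have to donate density toward C8 as C8-N7 stretched. It expected the cyano group to pull density out of that bond and to make the bridged arrangement costly. It expected the ethyl group to enrich C6 slightly. It concluded that the propyl member would have the lower barrier. It also guessed a size for the gap. Now the energies. Barriers are counted from the reactant at its lowest located minimum; unless something else is named they are given in electronic energy, in the gas phase, at ωB97M-V/def2-TZVP//B3LYP-D3(BJ)/def2-SVP. The blind forecast that the propyl member would have the lower barrier holds: the barrier in electronic energy above the reactant at its lowest located minimum at ωB97M-V/def2-TZVP//B3LYP-D3(BJ)/def2-SVP in the gas phase for the cyanomethyl member, 37.7 kcal/mol, is higher than that for the propyl member, 33.8 kcal/mol. On the size of the gap, the blind forecast of 3.0 kcal/mol for the gap by which the propyl member would lie below the other, both barriers taken in electronic energy above the reactant at its lowest located minimum at ωB97M-V/def2-TZVP//B3LYP-D3(BJ)/def2-SVP in the gas phase, came out 0.9 kcal/mol too small, which counts as a hit.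

B: Put that as one step from member to member.

A: From the propyl member to the cyanomethyl member, the barrier in electronic energy above the reactant at its lowest located minimum at ωB97M-V/def2-TZVP//B3LYP-D3(BJ)/def2-SVP in the gas phase of the cyanomethyl member lies 3.9 kcal/mol above that of the propyl member.

B: Now the transition states. Where do we look?

A: The bond orders are of Wiberg's kind, in the IAO basis and the charges are IAO charges, at B3LYP-D3(BJ)/def2-SVP. The varied group stands on C6. The next bond to ask about is C6-C2. C6-C2 at the transition state of the propyl member, 1.59 Å, is shorter than that bond at the transition state of the cyanomethyl member, 1.65 Å.

B: And the other bonds, with the charges on the reacting atoms?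

A: The two members are about the same in the C6-C8 distance, the C8-N7 distance, the charge on C2, the charge on C8 and the charge on N7, all at the transition state.

B: What about C6 itself?

A: The charge on C6 at the transition state of the cyanomethyl member, -0.31 e, is more negative than that at the transition state of the propyl member, -0.25 e. By these charges, the forecaster's expectation that the ethyl group would enrich C6 does not hold in this pair.

B: Within each member, how do the bonds stand against C8-N7?

A: At the transition state of the propyl member, C6-C8 is less advanced than C8-N7, and at the transition state of the propyl member, C6-C2 is less advanced than C8-N7. At the transition state of the cyanomethyl member, C8-N7 is further along than C6-C8, and at the transition state of the cyanomethyl member, C6-C2 is less advanced than C8-N7.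

B: Where does each transition state sit on the path?

A: The transition state of the propyl member is early, and the transition state of the cyanomethyl member is central.

B: Where does the step end?

A: The reaction energy in electronic energy between the separate, relaxed molecules of the two sides at ωB97M-V/def2-TZVP//B3LYP-D3(BJ)/def2-SVP in the gas phase for the propyl member, -32.6 kcal/mol, and that for the cyanomethyl member, -31.8 kcal/mol, are about the same.

B: Does the C6-C2 distance at the transition state go along with the barrier here?

A: In this pair the lower barrier in electronic energy above the reactant at its lowest located minimum at ωB97M-V/def2-TZVP//B3LYP-D3(BJ)/def2-SVP in the gas phase goes with the shorter C6-C2 distance at the transition state.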